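In `C[N:4]=[C:8]=[N:9]c1ccccn1.[O:2]=[CH:1][OH:3]>>C/[N:4]=[C:8](/[NH:9]c1ccccn1)[O:2][CH:1]=[O:3]`, the new bonds are N9-H3 and C8-O2, and the bond that breaks is O3-H3.

The step drawn here, read from left to right, is an addition of a carboxylic acid to a carbodiimide over a ring of six, giving the O-acylisourea.

Which atoms take part? C8 is the carbon between N4 and N9 in the carbodiimide `C[N:4]=[C:8]=[N:9]c1ccccn1`, with a double bond to each. N4 carries the methyl group and N9 carries the pyridine ring. In the acid `[O:2]=[CH:1][OH:3]`, C1 carries the doubly bonded O2 and also O3, which holds H3. In the product `C/[N:4]=[C:8](/[NH:9]c1ccccn1)[O:2][CH:1]=[O:3]`, O2 links C1 to C8, and the former H3 is bound to N9. N9-C8 drops to a single bond, O2-C1 drops to a single bond, and C1-O3 rises to a double bond. So one oxygen takes up the new bond to carbon and the other gives away the hydrogen.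

Where do the structures come from? The saddle point and the minima on both sides were optimised at B3LYP-D3(BJ)/def2-SVP in the gas phase, and every other level is a single point on those geometries. How high is the barrier at each level, and how far apart do the numbers stand?

Take the barrier of this step. Energies are given in electronic energy at B3LYP-D3(BJ)/def2-SVP in the gas phase and a barrier is counted from the complex of the two partners, unless something else is named. For this step the calculation arrives at a barrier that comes to 16.2 kcal/mol in electronic energy above the complex of the two partners at B3LYP-D3(BJ)/def2-SVP in the gas phase. The single point that keeps the basis set and changes the functional yields a barrier that comes to 17.1 kcal/mol in electronic energy above the complex of the two partners at B3LYP/def2-SVP//B3LYP-D3(BJ)/def2-SVP in the gas phase. The single point that keeps the functional and changes the basis set yields a barrier that comes to 16.0 kcal/mol in electronic energy above the complex of the two partners at B3LYP-D3(BJ)/6-31G(d)//B3LYP-D3(BJ)/def2-SVP in the gas phase.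

What separates the two ends of the path? For this step the optimised minima have a reaction energy that comes to 1.3 kcal/mol in electronic energy between the minima at the two ends of the path at B3LYP-D3(BJ)/def2-SVP in the gas phase. The single point with the changed functional brings a reaction energy that comes to 2.3 kcal/mol in electronic energy between the minima at the two ends of the path at B3LYP/def2-SVP//B3LYP-D3(BJ)/def2-SVP in the gas phase. The single point with the changed basis set brings a reaction energy that comes to -0.3 kcal/mol in electronic energy between the minima at the two ends of the path at B3LYP-D3(BJ)/6-31G(d)//B3LYP-D3(BJ)/def2-SVP in the gas phase.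

How far does each single point stand from the geometry's own level? For the changed functional, going from B3LYP-D3(BJ)/def2-SVP to B3LYP/def2-SVP//B3LYP-D3(BJ)/def2-SVP, in electronic energy in the gas phase, moves the barrier, counted from the complex of the two partners, by 0.9 kcal/mol: the two values count as about the same. For the changed basis set, going from B3LYP-D3(BJ)/def2-SVP to B3LYP-D3(BJ)/6-31G(d)//B3LYP-D3(BJ)/def2-SVP, in electronic energy in the gas phase, moves the barrier, counted from the complex of the two partners, by 0.2 kcal/mol: the two values count as about the same.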